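Which groups sit on the reacting atoms can be read off the drawing: `CO[C:6](=[CH2:3])/[CH:2]=[CH:7]\[CH:11]=[CH:5]/[CH2:4]C>>CO/[C:6]([CH3:3])=[CH:2]/[CH:7]=[CH:11]\[CH:5]=[CH:4]/C`. C3 is a bare methylene end, joined by a double bond to C6, and C6 carries the methoxy group. At the other end of the chain, C4 carries a methyl group and H4, and a single bond joins it to C5. Between C6 and C5 lie C2, C7 and C11.

What has to change? The H4-C4 bond breaks and the H4-C3 bond forms. C6-C3 drops to a single bond, C2-C6 rises to a double bond, C7-C2 drops to a single bond, C11-C7 rises to a double bond, C5-C11 drops to a single bond and C4-C5 rises to a double bond.

As drawn, from left to right, this step is a [1,7]-sigmatropic hydrogen shift.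

What could be guessed from the structures alone? The forecaster reasoned that the pi electrons would spread over all seven carbons at the saddle point. The forecaster reasoned that the methoxy group on C6 should push electron density into the chain and stabilise the saddle point. The forecaster argued that the methyl group on C4 should make the H4-C4 bond easier to release. The forecaster expected a barrier under that of an unsubstituted triene. The forecaster thought that added alkene substitution and unbroken conjugation should make the step run downhill.

Before any number can be weighed, its terms must be fixed: barriers are counted from the reactant at its lowest located minimum; unless something else is named they are given in electronic energy, in the gas phase, at ωB97M-V/def2-TZVP//B3LYP-D3(BJ)/def2-SVP. How high is the saddle point, then? The calculation finds a barrier of 28.2 kcal/mol in electronic energy above the reactant at its lowest located minimum at ωB97M-V/def2-TZVP//B3LYP-D3(BJ)/def2-SVP in the gas phase. On the height of this saddle point, the blind forecast of 23.0 kcal/mol for the barrier in electronic energy above the reactant at its lowest located minimum at ωB97M-V/def2-TZVP//B3LYP-D3(BJ)/def2-SVP in the gas phase lies 5.2 kcal/mol under the calculated value.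

Is that bare figure the only one worth quoting? The next kind of energy brings a barrier of 25.1 kcal/mol in electronic energy with zero-point energy above the reactant at its lowest located minimum at ωB97M-V/def2-TZVP//B3LYP-D3(BJ)/def2-SVP in the gas phase. Enthalpy stands at a barrier of 24.4 kcal/mol in enthalpy above the reactant at its lowest located minimum at ωB97M-V/def2-TZVP//B3LYP-D3(BJ)/def2-SVP in the gas phase. What does free energy say? The harmonic treatment has a barrier of 27.1 kcal/mol in free energy (harmonic, 1 atm) above the reactant at its lowest located minimum at ωB97M-V/def2-TZVP//B3LYP-D3(BJ)/def2-SVP in the gas phase. And the low modes? Treated after Grimme, they leave a barrier of 26.3 kcal/mol in free energy (low modes after Grimme, 1 atm) above the reactant at its lowest located minimum at ωB97M-V/def2-TZVP//B3LYP-D3(BJ)/def2-SVP in the gas phase.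

One question remains about the reference. The standard state of a free energy for dissolved species fixes the reference concentration of each species, whereas for a gas it fixes the reference pressure. The harmonic treatment on the molar state yields a barrier of 27.1 kcal/mol in free energy (harmonic, 1 M) above the reactant at its lowest located minimum at ωB97M-V/def2-TZVP//B3LYP-D3(BJ)/def2-SVP in the gas phase. The Grimme treatment on the molar state yields a barrier of 26.3 kcal/mol in free energy (low modes after Grimme, 1 M) above the reactant at its lowest located minimum at ωB97M-V/def2-TZVP//B3LYP-D3(BJ)/def2-SVP in the gas phase.

Where does the step lead? The path ends with a reaction energy of -10.1 kcal/mol in electronic energy between the minima at the two ends of the path at ωB97M-V/def2-TZVP//B3LYP-D3(BJ)/def2-SVP in the gas phase. The same path carries a reaction energy of -10.4 kcal/mol in electronic energy between the minima at the two ends of the path at B3LYP-D3(BJ)/def2-SVP in the gas phase. The two sides show a reaction energy of -4.7 kcal/mol in electronic energy between the separate, relaxed molecules of the two sides at ωB97M-V/def2-TZVP//B3LYP-D3(BJ)/def2-SVP in the gas phase. The blind forecast of -5.0 kcal/mol for the reaction energy in electronic energy between the separate, relaxed molecules of the two sides at ωB97M-V/def2-TZVP//B3LYP-D3(BJ)/def2-SVP in the gas phase lies 0.3 kcal/mol under the calculated value and counts as a hit.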